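The bonds to be made and broken are read from the labelled reaction `C[C:6](C)=[S+:1][O-:7].CC(C)(C)C[C:5]#[CH:4]>>CC(C)(C)C[C:5]1=[CH:4][O:7][S:1][C:6]1(C)C`. The step drawn here, read from left to right, is a 1,3-dipolar cycloaddition of a sulfine (a thiocarbonyl oxide) to an alkyne. Two bonds are new on the product side: C6-C5 and O7-C4. No bond of the drawing is gone outright; C6-S1 drops to a single bond and C5-C4 drops to a double bond. The sulfine `C[C:6](C)=[S+:1][O-:7]` is a chain of three reacting atoms, C6, S1 and O7: C6 carries two methyl groups and is double-bonded to S1, which has a formal positive charge, and O7 is the terminal oxygen with a formal negative charge. The alkyne `CC(C)(C)C[C:5]#[CH:4]` is terminal: C4 carries the hydrogen, and C5 carries a neopentyl group, a methylene linked to a carbon with three methyl groups. As drawn, the carbon end of the sulfine joins C5, the alkyne carbon with the neopentyl group, and the oxygen end joins C4, the alkyne carbon with the hydrogen. The product `CC(C)(C)C[C:5]1=[CH:4][O:7][S:1][C:6]1(C)C` holds a five-membered ring with sulfur and oxygen adjacent and has no formal charges. In it, C6 has four single bonds, to two methyl carbons, S1 and C5. The energies are electronic, in the gas phase; reaction energies are differences between the separate, relaxed molecules of the two sides; the geometries come from B3LYP-D3(BJ)/def2-SVP and stay the same at both levels. For this step the calculation gives a reaction energy of -54.7 kcal/mol at B3LYP-D3(BJ)/def2-SVP and of -43.4 kcal/mol at ωB97M-V/def2-TZVP: a shift of +11.3 kcal/mol. In this class, with 679 steps counted, shifts run from +9.0 kcal/mol to +13.7 kcal/mol in eight cases of ten, with a median of +11.6 kcal/mol; this step, one of those counted, lies inside that span. With a further step of this class in hand, its reaction energy at B3LYP-D3(BJ)/def2-SVP plus 11.6 kcal/mol stands for the one at ωB97M-V/def2-TZVP, usually to within 2.6 kcal/mol, as far as that span reaches from the median; that margin is on the change of level alone. For this step the rule yields -54.7 kcal/mol plus 11.6 kcal/mol, that is -43.1 kcal/mol; the calculation at ωB97M-V/def2-TZVP has -43.4 kcal/mol; the two values lie 0.3 kcal/mol apart, inside the margin.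

How often such an estimate holds was counted on some computed cases of the class; for further cases it may hold less often.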